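`CO[B:7](OC)[CH2:3]/[CH:6]=[CH:5]/Cl.c1coc([CH:2]=[O:4])n1`

Two methoxy groups sit on boron B7, a chlorine atom on C5 and an oxazole ring on C2 in the step as drawn: `CO[B:7](OC)[CH2:3]/[CH:6]=[CH:5]/Cl.c1coc([CH:2]=[O:4])n1>>CO[B:7](OC)[O:4][C@H:2](c1ncco1)[C@@H:5](Cl)[CH:6]=[CH2:3]`.

As drawn, from left to right, this step is an allylboration of an aldehyde.

What are the two molecules on the left? The boron reactant `CO[B:7]([CH2:3]/[CH:6]=[CH:5]/Cl)OC` has a chain of three carbons: B7 holds the methylene carbon C3, C3 is joined to C6, and C6 is double-bonded to C5, the carbon that bears the chlorine. C3 and the chlorine stand trans across that double bond. Its partner `[O:4]=[CH:2]c1ncco1` is an aldehyde: C2 is double-bonded to O4, carries one hydrogen and is joined to the ring carbon between the oxygen and the nitrogen of the oxazole.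

What stands on the right? The one product, `[CH2:3]=[CH:6][C@H:5](Cl)[C@H:2]([O:4][B:7](OC)OC)c1ncco1`, is a borate ester. B7 is bonded to three oxygen atoms: those of the two methoxy groups and O4. O4 is bonded to C2, which also holds the oxazole ring, one hydrogen and C5. C5 holds the chlorine, one hydrogen and C6, and C6 and C3 make up a vinyl group with C3 as its methylene end. C2 and C5 are both stereocentres in this molecule.

Which bonds differ between the two sides? Two bonds are new: C5-C2 joins the two carbon frameworks, and B7-O4 joins boron to the aldehyde oxygen. One bond is lost: C3-B7 breaks. C5-C6 drops to a single bond, C6-C3 rises to a double bond, and O4-C2 drops to a single bond.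

One set of geometries, optimised at B3LYP-D3(BJ)/def2-SVP, serves both levels; all energies are electronic energies in the gas phase; a reaction energy is the difference between the separate, relaxed molecules of the two sides.

From M06-2X/def2-TZVP to ωB97M-V/def2-TZVP this step's reaction energy goes from -46.2 kcal/mol to -45.0 kcal/mol: a shift of +1.2 kcal/mol.

Among the 98 steps counted for this class, the same change of level shifts the reaction energy by +2.6 kcal/mol in the median, by +2.1 kcal/mol to +3.1 kcal/mol in eight of ten; this step is among those counted and lies under that span.

For a further step in this class, the reaction energy at ωB97M-V/def2-TZVP is estimated as the one at M06-2X/def2-TZVP plus 2.6 kcal/mol, usually to within 0.5 kcal/mol (how far the span above reaches from its median); the margin is on the shift between the two levels alone, not on how accurate either level is.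

Applied to this step, the rule turns -46.2 kcal/mol into -43.6 kcal/mol (plus 2.6 kcal/mol); the calculation at ωB97M-V/def2-TZVP has -45.0 kcal/mol, a gap of 1.4 kcal/mol, outside the margin.

How often such an estimate holds was counted on some computed cases of the class; for further cases it may hold less often.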